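Difluoromethyl member: `FC(F)[C@@H:4]([CH2:6][CH:5]=[CH2:8])[CH:7]=[CH2:2]>>FC(F)/[CH:4]=[CH:7]/[CH2:2][CH2:8][CH:5]=[CH2:6]`. Phenoxy member: `c1ccc(O[C@H:4]([CH2:6][CH:5]=[CH2:8])[CH:7]=[CH2:2])cc1>>c1ccc(O/[CH:4]=[CH:7]/[CH2:2][CH2:8][CH:5]=[CH2:6])cc1`. The two reactions shown share their class: either one, taken from left to right as drawn, is a Cope rearrangement.

One swap separates the two: the group on C4 is difluoromethyl in the difluoromethyl member, bound through carbon, and phenoxy in the phenoxy member, bound through oxygen. Left-hand side of each reaction: an open-chain diene, six carbons in the row C2, C7, C4, C6, C5, C8, with a double bond at each end of the row; C4 is a stereocentre carrying the group and one hydrogen. Right-hand side: again an open-chain diene, its six carbons in the row C4, C7, C2, C8, C5, C6, with the group on the end carbon C4. The bond changes are the same in both members. The right-hand side has the new bond C8-C2, and C6-C4 is lost. C7-C2 drops to a single bond, and so does C8-C5. C4-C7 rises to a double bond, and so does C5-C6. Note for later: the changed group sits directly on C4 on both sides, so on an atom whose bonds change; on the right-hand side it stands on a double-bond carbon, drawn trans to C2.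

Reaction energies are ranked with their signs, the more negative being the lower, and not ranked at 1.0 kcal/mol or less apart; the structures of reactants and products were optimised once, at B3LYP-D3(BJ)/def2-SVP, and both levels use them; either member's reaction energy is a difference between the reactant and the product, each at its lowest located minimum: right-hand side less left-hand side; only the level changes; the reaction energies stay electronic and in the gas phase. The difluoromethyl member's reaction energy at B3LYP-D3(BJ)/def2-SVP amounts to 0.6 kcal/mol, the phenoxy member's to -2.4 kcal/mol; the difference comes to 3.0 kcal/mol, and the lower value belongs to the phenoxy member. At ωB97M-V/def2-TZVP the reaction energy of the difluoromethyl member is 0.1 kcal/mol and that of the phenoxy member -1.2 kcal/mol: the phenoxy member is lower in reaction energy by 1.3 kcal/mol. The difference, the phenoxy member's reaction energy less the difluoromethyl member's, is itself a reaction energy: that of a formal exchange, the phenoxy member's reaction run forwards and the difluoromethyl member's run backwards. Between B3LYP-D3(BJ)/def2-SVP and ωB97M-V/def2-TZVP the shifts in reaction energy are -0.5 kcal/mol for the difluoromethyl member, +1.2 kcal/mol for the phenoxy member; that takes the difference from -3.0 kcal/mol to -1.3 kcal/mol: a change of 1.7 kcal/mol. Within the class (249 counted pairs from 192 reactions), one reaction energy shifts by 1.7 kcal/mol and a pair's difference by 0.7 kcal/mol (median sizes); in eight pairs out of ten the difference changes by 1.3 kcal/mol at most; of 184 pairs with a lower member at B3LYP-D3(BJ)/def2-SVP, that member is still the lower at ωB97M-V/def2-TZVP in 155, the other one in none, and the call is too close in 29; this pair was itself counted. For one more pair from the class, take the difference at ωB97M-V/def2-TZVP to be its value at B3LYP-D3(BJ)/def2-SVP: within 1.3 kcal/mol of that value eight times out of ten; of the 184 ranked pairs the ranking survives in 155; the 0.7 kcal/mol of a difference compares with 1.7 kcal/mol for a reaction energy on its own: at least double; whether either level is right in itself, these counts do not say. Carried over unchanged, this pair's difference would be off by 1.7 kcal/mol, outside the 1.3 kcal/mol allowed; and the phenoxy member keeps the lower reaction energy from B3LYP-D3(BJ)/def2-SVP to ωB97M-V/def2-TZVP.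

How often such an estimate holds was counted on some computed cases of the class; for further cases it may hold less often.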